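`COc1ccccc1[C@@H:2]([O:6][CH:9]=[CH2:5])[C:4]#[C:1]C`

The drawn reactant puts three groups besides a hydrogen on the carbon C2: an aryl ring with an ortho methoxy group, the oxygen O6 and the alkyne carbon C4. O6 leads on to a vinyl group, C9 with its methylene end C5. C4 and C1 make up the alkyne, and C1 carries a methyl group. The reaction to follow is `COc1ccccc1[C@@H:2]([O:6][CH:9]=[CH2:5])[C:4]#[C:1]C>>COc1ccccc1[CH:2]=[C:4]=[C:1](C)[CH2:5][CH:9]=[O:6]`. As drawn, from left to right, this step is a propargyl Claisen-type [3,3]-sigmatropic rearrangement to an allene. In the computed transition state, the group on the carbon losing its bond to oxygen is pseudo-axial: seen along the breaking bond, it lies nearer than that carbon's hydrogen to the carbon beyond the oxygen; the pseudo-equatorial arrangement was not computed, so this barrier is that of the pseudo-axial arrangement alone and is not shown to be the reaction's lowest.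

Comparing the two sides, C5-C1 forms and O6-C2 breaks. C9-O6 rises to a double bond, C2-C4 rises to a double bond, and C5-C9 drops to a single bond. C4-C1, triple on the left, is double on the right. The reacting atoms form a ring of six atoms at the transition state.

The forecaster reasoned that the aryl ring would stabilise partial positive and radical-like character developing at C2. The ortho methoxy group should add further donation. The stiffer alkyne should work against that, and the methyl group on C1 should hinder the forming bond. The allene was thought to be a less favourable pi system than the alkene of an all-alkene rearrangement. For the reaction energy, the forecaster reasoned that turning an enol ether into a carbonyl group should be strongly favourable. Trading the alkyne for a cumulated allene should offset part of that, while conjugation of the allene with the aryl ring should recover some stability. The forecaster concluded that the step should run clearly downhill and that it should release less than an ordinary Claisen rearrangement.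

What follows is electronic energy at ωB97M-V/def2-TZVP on geometries from B3LYP-D3(BJ)/def2-SVP in the gas phase wherever nothing else is named, with each barrier counted from the reactant at its lowest located minimum. The climb to the saddle point is a barrier in electronic energy above the reactant at its lowest located minimum at ωB97M-V/def2-TZVP//B3LYP-D3(BJ)/def2-SVP in the gas phase that comes to 31.3 kcal/mol. The blind forecast of 29.0 kcal/mol for the barrier in electronic energy above the reactant at its lowest located minimum at ωB97M-V/def2-TZVP//B3LYP-D3(BJ)/def2-SVP in the gas phase was 2.3 kcal/mol too low.

Adding the vibrational ground state gives a barrier in electronic energy with zero-point energy above the reactant at its lowest located minimum at ωB97M-V/def2-TZVP//B3LYP-D3(BJ)/def2-SVP in the gas phase that comes to 29.4 kcal/mol. Passing to enthalpy, the calculation arrives at a barrier in enthalpy above the reactant at its lowest located minimum at ωB97M-V/def2-TZVP//B3LYP-D3(BJ)/def2-SVP in the gas phase that comes to 29.1 kcal/mol. The next kind of energy yields a barrier in free energy (harmonic, 1 atm) above the reactant at its lowest located minimum at ωB97M-V/def2-TZVP//B3LYP-D3(BJ)/def2-SVP in the gas phase that comes to 30.4 kcal/mol. A change of standard state then gives a barrier in free energy (harmonic, 1 M) above the reactant at its lowest located minimum at ωB97M-V/def2-TZVP//B3LYP-D3(BJ)/def2-SVP in the gas phase that comes to 30.4 kcal/mol.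

The treatment of low modes after Grimme places each vibration's entropy between that of a harmonic oscillator and that of a free rotor, closer to the rotor the softer the vibration, while zero-point energy and enthalpy stay harmonic. With this treatment the saddle point stands at a barrier in free energy (low modes after Grimme, 1 atm) above the reactant at its lowest located minimum at ωB97M-V/def2-TZVP//B3LYP-D3(BJ)/def2-SVP in the gas phase that comes to 29.9 kcal/mol. The other standard state brings a barrier in free energy (low modes after Grimme, 1 M) above the reactant at its lowest located minimum at ωB97M-V/def2-TZVP//B3LYP-D3(BJ)/def2-SVP in the gas phase that comes to 29.9 kcal/mol.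

The functional and basis set can be varied while the structures stay fixed. On the geometries optimised at B3LYP-D3(BJ)/def2-SVP, the saddle point's and those of the minima on both sides, the barrier in electronic energy above the reactant at its lowest located minimum in the gas phase comes to 24.1 kcal/mol at B3LYP-D3(BJ)/def2-SVP, 21.9 kcal/mol at B3LYP-D3(BJ)/def2-TZVP, 27.7 kcal/mol at PBE0-D3(BJ)/def2-SVP, 25.6 kcal/mol at PBE0-D3(BJ)/def2-TZVP and 31.3 kcal/mol at ωB97M-V/def2-TZVP. Read as a shift, set against B3LYP-D3(BJ)/def2-SVP, B3LYP-D3(BJ)/def2-TZVP//B3LYP-D3(BJ)/def2-SVP lowers the barrier, counted from the reactant at its lowest located minimum, by 2.2 kcal/mol, both in electronic energy in the gas phase. In the same comparison, set against B3LYP-D3(BJ)/def2-SVP, PBE0-D3(BJ)/def2-SVP//B3LYP-D3(BJ)/def2-SVP raises the barrier, counted from the reactant at its lowest located minimum, by 3.6 kcal/mol, both in electronic energy in the gas phase. The third entry completes it: set against B3LYP-D3(BJ)/def2-SVP, PBE0-D3(BJ)/def2-TZVP//B3LYP-D3(BJ)/def2-SVP raises the barrier, counted from the reactant at its lowest located minimum, by 1.5 kcal/mol, both in electronic energy in the gas phase.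

Continuum models of two solvents come last. Going from the gas phase to a conductor-like polarizable continuum model of acetonitrile at B3LYP-D3(BJ)/def2-SVP, in electronic energy, moves the barrier, counted from the reactant at its lowest located minimum, by 1.0 kcal/mol, which counts as about the same, and going from the gas phase to the SMD (solvation model based on density) continuum model of acetonitrile at B3LYP-D3(BJ)/def2-SVP, in electronic energy, moves the barrier, counted from the reactant at its lowest located minimum, by 0.6 kcal/mol, which counts as about the same. Going from the gas phase to a conductor-like polarizable continuum model of toluene at B3LYP-D3(BJ)/def2-SVP, in electronic energy, moves the barrier, counted from the reactant at its lowest located minimum, by 0.5 kcal/mol, which counts as about the same, and going from the gas phase to the SMD (solvation model based on density) continuum model of toluene at B3LYP-D3(BJ)/def2-SVP, in electronic energy, moves the barrier, counted from the reactant at its lowest located minimum, by 0.6 kcal/mol, which counts as about the same.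

The step leads on to the allene. The path shows a -22.4 kcal/mol reaction energy in electronic energy between the minima at the two ends of the path at ωB97M-V/def2-TZVP//B3LYP-D3(BJ)/def2-SVP in the gas phase. The same path has a -25.2 kcal/mol reaction energy in electronic energy between the minima at the two ends of the path at B3LYP-D3(BJ)/def2-SVP in the gas phase. The step yields a -21.6 kcal/mol reaction energy in electronic energy between the separate, relaxed molecules of the two sides at ωB97M-V/def2-TZVP//B3LYP-D3(BJ)/def2-SVP in the gas phase. The blind forecast of -14.0 kcal/mol for the reaction energy in electronic energy between the separate, relaxed molecules of the two sides at ωB97M-V/def2-TZVP//B3LYP-D3(BJ)/def2-SVP in the gas phase was 7.6 kcal/mol too high.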